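Bonds to sort out in `CC(N)([CH:7]=[O:6])[C:8](O)([OH:4])[CH3:2]>>CC(N)([CH:7]([OH:6])[CH3:2])[C:8](O)=[O:4]`: C7-C2, O6-H4, C2-C8 and O4-H4, plus the two carbon-oxygen bonds C8-O4 and C7-O6. A carbon-carbon bond forms, a hydrogen-oxygen bond forms, a carbon-carbon bond breaks, a hydrogen-oxygen bond breaks, a carbon-oxygen single bond becomes a double bond and a carbon-oxygen double bond becomes a single bond: this pattern the step shares with the other members of its class, steps that start from one molecule, all from two public data sets, all recomputed alike. The sorting looks at the changing bonds and at which of them share an atom, at nothing beyond in the molecule; the members hold up to 10 non-hydrogen atoms.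

The reactant is one open-chain molecule built round an unlabelled central carbon, which carries a methyl group, an amino group and two further neighbours, C7 and C8. C7 is an aldehyde carbon: it bears one hydrogen and is double-bonded to O6. C8 is a geminal diol carbon: it bears two hydroxy groups, one of them O4-H4 and the other unlabelled, and also the methyl carbon C2. The methyl carbon changes partners: C2-C8 breaks and C7-C2 forms. H4 changes partners as well: O4-H4 breaks and O6-H4 forms. C8-O4 rises to a double bond, and C7-O6 drops to a single bond. At the saddle point the reacting atoms C2, C7, O6, H4, O4 and C8 form a ring of six atoms. The product is new at both ends: C8 is now a carboxylic acid carbon, and C7 is a secondary alcohol carbon bearing the methyl carbon C2, its one hydrogen and the O6-H4 hydroxy group.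

Electronic energies in the gas phase, barriers from the minimum at the reactant end of the path; both levels on geometries from B3LYP-D3(BJ)/def2-SVP. This step's barrier reads 55.4 kcal/mol at B3LYP/def2-SVP and 54.6 kcal/mol at B3LYP-D3(BJ)/def2-SVP, a move by -0.8 kcal/mol. For that change the class's median is -0.9 kcal/mol over 178 steps computed alike; eight of ten lie between -1.9 kcal/mol and 0.0 kcal/mol; this step lies inside that span. The class moves by -0.9 kcal/mol in the median, by less than its allowance; on a single step the median may help or not; what carries over to a next step computed alike is the barrier at B3LYP/def2-SVP plus the class's median, with an allowance of 1.0 kcal/mol, as an estimate of the barrier at B3LYP-D3(BJ)/def2-SVP: eight of ten or more of the counted steps lay inside. If nothing is added, this step's barrier at B3LYP/def2-SVP is 0.8 kcal/mol off the one at B3LYP-D3(BJ)/def2-SVP; the class's median added gives a sum of 54.5 kcal/mol, 0.1 kcal/mol away: within the allowance. This step is itself among the 178 steps counted.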